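Which bonds have to be made and broken in `OC[CH-:8][NH+:6]=[CH2:7].N[CH:2]=O>>N[C:2](=O)[CH2:7][NH:6][CH2:8]CO`, and what barrier stands in the way of that step?

The bonds to make are C7-C2 and C8-H2, and the bond to break is C2-H2. Sorted by what happens to the bonds, this step stands with steps that start from two molecules, from a public data set, recomputed at one level, in which likewise a carbon-carbon bond forms, a carbon-hydrogen bond forms, a carbon-hydrogen bond breaks and a carbon-nitrogen double bond becomes a single bond. The class takes in which changing bonds share an atom and leaves out all else in a structure; in size the members go up to 9 non-hydrogen atoms.

Let us read the drawing slowly, one molecule at a time. The molecule on the left of the plus sign is built on a chain of three heavy atoms, with N6 in the middle and C7 and C8 at its two ends. N6 carries a formal positive charge and one hydrogen. C8 carries a formal negative charge, one hydrogen and a hydroxymethyl group, and a single bond joins it to N6. C7 is a methylene end, joined to N6 by a double bond. The partner is formamide, whose carbon C2 bears H2, an amino group and a doubly bonded oxygen. Both ends of the chain take part: C7 bonds to the carbon C2, and C8 bonds to the hydrogen H2. In the same step C7-N6 drops to a single bond. At the saddle point the reacting atoms C2, H2, C8, N6 and C7 form a ring of five atoms. The product carries no formal charge. It is an open chain in which C2 bears C7 in place of H2, N6 is an amine nitrogen with one hydrogen, and C8 bears the former H2 as its second hydrogen.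

Both barriers count from the separated molecules, at B3LYP-D3(BJ)/def2-SVP, with geometries and harmonic frequencies of that level, as ideal gases at 298.15 K and 1 atm each; in this class two molecules meet at the saddle point. From electronic to Gibbs free energy a barrier adds three changes: zero-point energy, thermal enthalpy, and entropy times minus the temperature. A correction of +12.7 kcal/mol leads from this step's barrier of 13.5 kcal/mol in electronic energy to 26.2 kcal/mol in free energy. Taken alone the entropy term amounts to +13.4 kcal/mol; joining two freely moving molecules into one unit at the saddle point trades translation and rotation for vibration. Among 47 steps of this class the correction runs from +8.0 kcal/mol to +11.7 kcal/mol in four cases of five, with +9.7 kcal/mol as its median; the step told here lies over that range. Adding 9.7 kcal/mol to the electronic barrier of each of these steps gave the one in free energy to within 2.0 kcal/mol in at least four cases in five: the margin to keep. 13.5 kcal/mol plus 9.7 kcal/mol makes 23.2 kcal/mol; computed: 26.2 kcal/mol; the gap, 3.0 kcal/mol, lies outside the margin.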